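The case under discussion is the reaction `CCC/[C:8](C)=[S+:6]/[O-:5].FC(F)(F)[C:9]#[C:1]C(F)(F)F>>CCC[C@@:8]1(C)[S:6][O:5][C:1](C(F)(F)F)=[C:9]1C(F)(F)F`. On the left, C8 carries a methyl and a propyl group and is double-bonded to S6, and S6 bears O5; the positive formal charge stands on S6 and the negative one on O5. In the other partner, the two alkyne carbons C9 and C1 each carry a trifluoromethyl group. The product as drawn has a five-membered ring of C8, S6, O5, C1 and C9. Two bonds form, C8-C9 and O5-C1, and C8-S6 drops to a single bond. C9-C1, a triple bond on the left, is drawn as a double bond in the ring.

The step drawn here, read from left to right, is a 1,3-dipolar cycloaddition of a sulfine (a thiocarbonyl oxide) to an alkyne.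

The forecaster reasoned that the two trifluoromethyl groups would lower the empty orbitals of the alkyne and suit a sulfine with a high-lying filled orbital. The forecaster expected a cost at the forming C8-C9 bond from the groups on C8 and C9 and from bending the linear alkyne. The forecaster judged that the barrier would be a balance of the two. The forecaster reasoned that two pi bonds would be traded for two sigma bonds. It expected the charge separation of the dipole to be relieved and the step to run downhill.

Energies are given in electronic energy at ωB97M-V/def2-TZVP//B3LYP-D3(BJ)/def2-SVP in the gas phase, unless something else is named, and a barrier is counted from the separated molecules. The saddle point stands at a barrier of 14.8 kcal/mol in electronic energy above the separated molecules at ωB97M-V/def2-TZVP//B3LYP-D3(BJ)/def2-SVP in the gas phase. The blind forecast of 15.0 kcal/mol for the barrier in electronic energy above the separated molecules at ωB97M-V/def2-TZVP//B3LYP-D3(BJ)/def2-SVP in the gas phase was 0.2 kcal/mol too high, which counts as a hit.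

This bare figure is only the start of the series. Zero-point energy is the vibrational energy that a molecule keeps even in its lowest state. With that term included, the calculation places the saddle point at a barrier of 15.8 kcal/mol in electronic energy with zero-point energy above the separated molecules at ωB97M-V/def2-TZVP//B3LYP-D3(BJ)/def2-SVP in the gas phase. Next in the series comes a barrier of 15.3 kcal/mol in enthalpy above the separated molecules at ωB97M-V/def2-TZVP//B3LYP-D3(BJ)/def2-SVP in the gas phase. The same saddle point shows a barrier of 29.9 kcal/mol in free energy (harmonic, 1 atm) above the separated molecules at ωB97M-V/def2-TZVP//B3LYP-D3(BJ)/def2-SVP in the gas phase. The treatment of the low modes is the next choice, and it leads to a barrier of 30.2 kcal/mol in free energy (low modes after Grimme, 1 atm) above the separated molecules at ωB97M-V/def2-TZVP//B3LYP-D3(BJ)/def2-SVP in the gas phase. The standard state remains as a choice, and it leads to a barrier of 28.3 kcal/mol in free energy (low modes after Grimme, 1 M) above the separated molecules at ωB97M-V/def2-TZVP//B3LYP-D3(BJ)/def2-SVP in the gas phase, beside a barrier of 28.0 kcal/mol in free energy (harmonic, 1 M) above the separated molecules at ωB97M-V/def2-TZVP//B3LYP-D3(BJ)/def2-SVP in the gas phase.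

All of these figures share one starting point. The saddle point also shows a barrier of 21.2 kcal/mol in electronic energy above the complex of the two partners at ωB97M-V/def2-TZVP//B3LYP-D3(BJ)/def2-SVP in the gas phase. The same zero yields a barrier of 22.8 kcal/mol in free energy (low modes after Grimme, 1 atm) above the complex of the two partners at ωB97M-V/def2-TZVP//B3LYP-D3(BJ)/def2-SVP in the gas phase.

The path closes with a reaction energy of -47.2 kcal/mol in electronic energy between the minima at the two ends of the path at ωB97M-V/def2-TZVP//B3LYP-D3(BJ)/def2-SVP in the gas phase. The geometry level reports a reaction energy of -55.0 kcal/mol in electronic energy between the minima at the two ends of the path at B3LYP-D3(BJ)/def2-SVP in the gas phase. The relaxed molecules show a reaction energy of -54.3 kcal/mol in electronic energy between the separate, relaxed molecules of the two sides at ωB97M-V/def2-TZVP//B3LYP-D3(BJ)/def2-SVP in the gas phase. The blind forecast of -40.0 kcal/mol for the reaction energy in electronic energy between the separate, relaxed molecules of the two sides at ωB97M-V/def2-TZVP//B3LYP-D3(BJ)/def2-SVP in the gas phase was 14.3 kcal/mol too high.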